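Six atoms make up the ring of reacting atoms at the saddle point of this step, `O=[N+]([O-])/[CH:2]=[CH:8]/[CH:4]=[CH2:1].Fc1cccc(C[CH:3]=[O:9])c1>>O=[N+]([O-])[C@H:2]1[CH:8]=[CH:4][CH2:1][C@H:3](Cc2cccc(F)c2)[O:9]1`: C1, C4, C8, C2, O9 and C3. The step drawn here, read from left to right, is a hetero-Diels-Alder reaction of a diene with a heterodienophile.

Reading the drawing first. In `[CH2:1]=[CH:4]/[CH:8]=[CH:2]/[N+](=O)[O-]` the nitro group stands on C2, at one end of a chain of four carbons, and C1 is the methylene end at the other. In `[O:9]=[CH:3]Cc1cccc(F)c1` the carbonyl group is C3-O9, and C3 also carries a fluorinated benzyl group. Two bonds form, C1-C3 and C2-O9, and they close the ring. C3-O9 drops to a single bond. C1-C4 and C8-C2 drop to single bonds too, and C4-C8 rises to a double bond. The product `O=[N+]([O-])[C@H:2]1[CH:8]=[CH:4][CH2:1][C@H:3](Cc2cccc(F)c2)[O:9]1` is a six-membered ring holding one oxygen, with the nitro group on C2, the fluorinated benzyl group on C3 and C4-C8 as its double bond.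

Where the structures come from: the saddle point, which is the exo one, and the minima on both sides were optimised at B3LYP-D3(BJ)/def2-SVP in gas phase. The two other levels, B3LYP-D3(BJ)/6-31G(d) and B3LYP-D3(BJ)/def2-TZVP, are single points on those geometries. Note to self: a barrier always belongs to a level, and this saddle point has three numbers to keep apart.

What I want to pin down: how high is the barrier at each level? How far apart do the levels put it? And what becomes of the reaction energy from one level to the next?

For all of these notes, unless the sentence names something else, read every energy as electronic energy at B3LYP-D3(BJ)/def2-SVP in the gas phase and every barrier as measured from the separated molecules.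

Shifts go down first, one basis set after another. With B3LYP-D3(BJ)/def2-SVP as the reference, B3LYP-D3(BJ)/6-31G(d)//B3LYP-D3(BJ)/def2-SVP moves the barrier, counted from the separated molecules, by no more than 0.4 kcal/mol, in electronic energy in the gas phase: the two values count as about the same. The second single point gets the same treatment. With B3LYP-D3(BJ)/def2-SVP as the reference, B3LYP-D3(BJ)/def2-TZVP//B3LYP-D3(BJ)/def2-SVP gives a barrier, counted from the separated molecules, that is 5.7 kcal/mol higher, in electronic energy in the gas phase.

Now the barriers themselves, in the same order of levels, with the reference at the head. The optimised saddle point has a barrier that comes to 20.0 kcal/mol in electronic energy above the separated molecules at B3LYP-D3(BJ)/def2-SVP in the gas phase. The first single point gives a barrier that comes to 19.6 kcal/mol in electronic energy above the separated molecules at B3LYP-D3(BJ)/6-31G(d)//B3LYP-D3(BJ)/def2-SVP in the gas phase. The second one gives a barrier that comes to 25.7 kcal/mol in electronic energy above the separated molecules at B3LYP-D3(BJ)/def2-TZVP//B3LYP-D3(BJ)/def2-SVP in the gas phase.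

The reaction energies get their own entry, and the order of levels stays as it was. The optimised minima give a reaction energy of -32.2 kcal/mol in electronic energy between the separate, relaxed molecules of the two sides at B3LYP-D3(BJ)/def2-SVP in the gas phase. Single points on those minima give a reaction energy of -30.9 kcal/mol in electronic energy between the separate, relaxed molecules of the two sides at B3LYP-D3(BJ)/6-31G(d)//B3LYP-D3(BJ)/def2-SVP in the gas phase. The remaining set of single points gives a reaction energy of -23.5 kcal/mol in electronic energy between the separate, relaxed molecules of the two sides at B3LYP-D3(BJ)/def2-TZVP//B3LYP-D3(BJ)/def2-SVP in the gas phase. Outside that comparison, ωB97M-V/def2-TZVP, which benchmarks usually find more accurate, gives this step a barrier of 26.3 kcal/mol and a reaction energy of -32.7 kcal/mol on the same geometries.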